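`C[C@@H:6]1[O:8][O:4][O:9][C@H:7]1C`

One methyl group and one hydrogen sit on C6, and one methyl group and one hydrogen sit on C7, the two carbons joined to each other in `C[C@@H:6]1[O:8][O:4][O:9][C@H:7]1C`. As drawn, the whole step is `C[C@@H:6]1[O:8][O:4][O:9][C@H:7]1C>>C[CH:6]=[O:8].C/[CH:7]=[O+:9]\[O-:4]`. As drawn, from left to right, this step is a cycloreversion of a primary ozonide to a carbonyl oxide and a carbonyl compound. The reactant is a five-membered ring of two carbons and three oxygens, with O4 between O8 and O9. Two bonds break: C7-C6 and O4-O8. C6 and O8 make up `C[CH:6]=[O:8]`, the carbonyl compound, where O8-C6 rises to a double bond. C7, O9 and O4 make up `C/[CH:7]=[O+:9]\[O-:4]`, the carbonyl oxide, where C7-O9 rises to a double bond. O9 bears the formal positive charge and O4, a terminal oxygen here, the formal negative charge. The methyl group on C7 and O4 are drawn on the same side of that double bond. The geometries are those optimised in the gas phase, and a solvent model enters by single-point energies on them; every barrier here is an electronic energy at B3LYP-D3(BJ)/def2-SVP; each barrier stands above the reactant at its lowest located minimum. This step has a barrier of 16.6 kcal/mol in the gas phase and one of 15.2 kcal/mol in a conductor-like polarizable continuum model of toluene, and the shift is -1.4 kcal/mol. Across the 32 steps counted in this class, the median shift of the barrier is -1.6 kcal/mol; eight of ten lie between -1.8 kcal/mol and -1.2 kcal/mol; this step belongs to those counted and lies within that span. With a further step of the class in view, take 1.6 kcal/mol off the value in the gas phase, and the result estimates that step's barrier in the conductor-like model of toluene; the margin on that is 0.4 kcal/mol, the farthest that the span runs from its median; the margin speaks of the shift alone and leaves open whether the continuum model is right. Carried out on this step, the rule gives 16.6 kcal/mol less 1.6 kcal/mol, that is 15.0 kcal/mol, beside 15.2 kcal/mol computed in the conductor-like model of toluene, and that leaves 0.2 kcal/mol, inside the margin; the barrier in the gas phase, left as it is, lies 1.4 kcal/mol from the value computed in the conductor-like model of toluene.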